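`O=c1o[c:9](C(F)(F)F)[cH:4][cH:6][cH:5]1.FC(F)(F)[C:7]#[CH:2]>>O=C1O[C@:9]2(C(F)(F)F)[CH:4]=[CH:6][C@H:5]1[C:7](C(F)(F)F)=[CH:2]2`

`O=c1o[c:9](C(F)(F)F)[cH:4][cH:6][cH:5]1.C[C:7]#[CH:2]>>C[C:7]1=[CH:2][C@:9]2(C(F)(F)F)OC(=O)[C@H:5]1[CH:6]=[CH:4]2`

Each of the two reactions drawn here, read from left to right, is a Diels-Alder reaction of a 2-pyrone with an alkyne.

The trifluoromethyl member and the methyl member start from the same pyrone, a six-membered lactone ring in which the ring oxygen is bonded to the carbonyl carbon on one side and to C9 on the other. C9 carries a trifluoromethyl group in both members. C5 is the ring carbon next to the carbonyl carbon, and C4 and C6 lie between C9 and C5, each with one hydrogen. The diene runs from C9 through C4 and C6 to C5, with C9 and C5 as its two ends. The partner in each member is a terminal alkyne whose triple bond joins C7 and C2, with a hydrogen on C2. In both members two bonds form, C5-C7 and C9-C2, and no bond breaks. In the same step C4-C9 drops to a single bond, as does C5-C6, and C6-C4 rises to a double bond; C7-C2, triple in the alkyne, stands as a double bond in the product. The one group that changes is the substituent on C7: a trifluoromethyl group in the trifluoromethyl member, a methyl group in the methyl member. C7 gains a bond, which places the varied group directly on a reacting atom. Each product is a bridged bicyclic lactone with C5 and C9 as its bridgeheads. Three bridges link them: the carbonyl carbon with the ring oxygen, C6 with C4, and C7 with C2.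

The barriers are told in electronic energy, all of them at B3LYP-D3(BJ)/def2-SVP; both members' barriers are counted from the separated molecules; both media are asked on one set of geometries, optimised in the gas phase; no lower barrier is named where the two lie within 1.0 kcal/mol.

In the gas phase the barrier is 15.1 kcal/mol for the trifluoromethyl member and 18.1 kcal/mol for the methyl member; between the two lies a gap of 3.0 kcal/mol, the trifluoromethyl member being the lower.

The trifluoromethyl member's barrier stands at 16.3 kcal/mol and the methyl member's at 19.5 kcal/mol in a conductor-like polarizable continuum model of acetonitrile, a gap of 3.2 kcal/mol with the trifluoromethyl member as the lower.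

Going from the gas phase to the conductor-like model of acetonitrile, the barrier of the trifluoromethyl member moves by +1.2 kcal/mol, that of the methyl member by +1.4 kcal/mol; with its sign, as the methyl member's barrier less the trifluoromethyl member's, the gap reads +3.0 kcal/mol and then +3.2 kcal/mol: a move of 0.2 kcal/mol.

With 533 pairs of 315 reactions of this class counted, the median size of a barrier's move is 1.2 kcal/mol, that of a gap's move 0.5 kcal/mol; 0.9 kcal/mol or less holds for eight of ten gaps; where the gap is called in the gas phase, in 344 pairs, the order holds in the conductor-like model of acetonitrile in 308, turns in none and is too close to call in 36; this pair is among those counted.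

With a further pair of the class in view, carry the gap over from the gas phase to the conductor-like model of acetonitrile unchanged and allow 0.9 kcal/mol, which covers eight cases of ten; a barrier by itself moves by 1.2 kcal/mol in the median, at least twice as far as a gap (0.5 kcal/mol); what is counted is how the change of medium carries through a pair, not the error of the continuum model.

Worked on this pair: a move of 0.2 kcal/mol, within the 0.9 kcal/mol that eight of ten keep; the trifluoromethyl member has the lower barrier in the gas phase and in the conductor-like model of acetonitrile alike: the order holds.

How often such an estimate holds was counted on some computed cases of the class; for further cases it may hold less often.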